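`C[O:7][C:3]Cc1ccc(Cl)cc1.C[SiH3:9]`

As drawn, C3 stands between two groups: the methoxy oxygen O7 on one side and a methylene carbon on the other, and that methylene carries a para-chlorophenyl ring. These are the only two bonds at C3. The partner has a methyl group on Si9, and H9 is one of the hydrogens on that silicon. The reaction reads `C[O:7][C:3]Cc1ccc(Cl)cc1.C[SiH3:9]>>C[O:7][C@@H:3](Cc1ccc(Cl)cc1)[SiH2:9]C`. The step drawn here, read from left to right, is an insertion of a singlet carbene into the Si-H bond of a hydrosilane. What must change? C3-Si9 forms, C3-H9 forms, and Si9-H9 breaks.

What could be expected from these structures alone? The forecaster pictured C3 as a divalent carbon with a lone pair and an empty orbital. It reasoned that donation from O7 into that orbital should make C3 less electrophilic and raise the barrier. The forecaster reasoned that the methyl on silicon should make H9 more hydridic and help the approach. It expected a cost for pulling the lone pair out of conjugation, and it expected a barrier above the complex instead of a barrierless encounter. The forecaster expected two strong new bonds to outweigh the one bond lost and make the step steeply downhill. It expected the loss of the donation from oxygen to trim that gain.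

A barrier needs a stated zero and a stated kind of energy, so what are they here? Here, barriers are counted from the complex of the two partners; unless something else is named they are given in electronic energy, in the gas phase, at ωB97M-V/def2-TZVP//B3LYP-D3(BJ)/def2-SVP. The calculation finds a barrier of 5.0 kcal/mol in electronic energy above the complex of the two partners at ωB97M-V/def2-TZVP//B3LYP-D3(BJ)/def2-SVP in the gas phase. The blind forecast of 7.0 kcal/mol for the barrier in electronic energy above the complex of the two partners at ωB97M-V/def2-TZVP//B3LYP-D3(BJ)/def2-SVP in the gas phase was 2.0 kcal/mol too high, which counts as a hit.

Is the bare electronic energy the right quantity to quote? Counting zero-point energy, the saddle point has a barrier of 5.8 kcal/mol in electronic energy with zero-point energy above the complex of the two partners at ωB97M-V/def2-TZVP//B3LYP-D3(BJ)/def2-SVP in the gas phase. Enthalpy gives a barrier of 4.5 kcal/mol in enthalpy above the complex of the two partners at ωB97M-V/def2-TZVP//B3LYP-D3(BJ)/def2-SVP in the gas phase. The harmonic treatment of free energy gives a barrier of 9.8 kcal/mol in free energy (harmonic, 1 atm) above the complex of the two partners at ωB97M-V/def2-TZVP//B3LYP-D3(BJ)/def2-SVP in the gas phase. That treatment deserves a question, since soft vibrations need care. The scheme after Grimme gives each vibration an entropy between that of a harmonic oscillator and that of a free rotor, the softer the vibration the closer to the rotor, while zero-point energy and enthalpy stay harmonic. With it the calculation arrives at a barrier of 8.0 kcal/mol in free energy (low modes after Grimme, 1 atm) above the complex of the two partners at ωB97M-V/def2-TZVP//B3LYP-D3(BJ)/def2-SVP in the gas phase. What of the standard state? The other choice brings a barrier of 9.8 kcal/mol in free energy (harmonic, 1 M) above the complex of the two partners at ωB97M-V/def2-TZVP//B3LYP-D3(BJ)/def2-SVP in the gas phase, and a barrier of 8.0 kcal/mol in free energy (low modes after Grimme, 1 M) above the complex of the two partners at ωB97M-V/def2-TZVP//B3LYP-D3(BJ)/def2-SVP in the gas phase.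

What do other levels say about the same structures? On the geometries optimised at B3LYP-D3(BJ)/def2-SVP, the saddle point's and those of the minima on both sides, the barrier in electronic energy above the complex of the two partners in the gas phase comes to 3.7 kcal/mol at B3LYP-D3(BJ)/def2-SVP, 3.3 kcal/mol at B3LYP-D3(BJ)/6-31G(d), 5.6 kcal/mol at M06-2X/6-311+G(d,p), 4.8 kcal/mol at ωB97X-D/def2-SVP and 5.0 kcal/mol at ωB97M-V/def2-TZVP. Set against the level of the geometry itself, in electronic energy in the gas phase, the change from B3LYP-D3(BJ)/def2-SVP to B3LYP-D3(BJ)/6-31G(d)//B3LYP-D3(BJ)/def2-SVP moves the barrier, counted from the complex of the two partners, by 0.4 kcal/mol, which counts as about the same. Next, in electronic energy in the gas phase, the change from B3LYP-D3(BJ)/def2-SVP to M06-2X/6-311+G(d,p)//B3LYP-D3(BJ)/def2-SVP raises the barrier, counted from the complex of the two partners, by 1.9 kcal/mol. The remaining comparison is this: in electronic energy in the gas phase, the change from B3LYP-D3(BJ)/def2-SVP to ωB97X-D/def2-SVP//B3LYP-D3(BJ)/def2-SVP raises the barrier, counted from the complex of the two partners, by 1.1 kcal/mol.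

Where does the step lead? The step shows a reaction energy in electronic energy between the minima at the two ends of the path at ωB97M-V/def2-TZVP//B3LYP-D3(BJ)/def2-SVP in the gas phase that comes to -60.3 kcal/mol. The blind forecast of -74.0 kcal/mol for the reaction energy in electronic energy between the minima at the two ends of the path at ωB97M-V/def2-TZVP//B3LYP-D3(BJ)/def2-SVP in the gas phase was 13.7 kcal/mol too low. The calculation also has a reaction energy in electronic energy between the minima at the two ends of the path at B3LYP-D3(BJ)/def2-SVP in the gas phase that comes to -62.2 kcal/mol.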